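The groups around the reacting atoms are the place to start, and they stand in the drawing: `COC(=O)C[C:5]1=[C:7](C)[CH2:1][S:4](=O)(=O)[CH2:3]1>>COC(=O)C[C:5]([C:7](C)=[CH2:1])=[CH2:3].O=[S:4]=O`. As drawn, from left to right, this step is a cheletropic loss of sulfur dioxide from a 3-sulfolene to a diene. The starting material `COC(=O)C[C:5]1=[C:7](C)[CH2:1][S:4](=O)(=O)[CH2:3]1` is a five-membered ring of four carbons and one sulfur. S4 carries two oxygens, each double-bonded to it, and its two ring neighbours are the methylene carbons C1 and C3. C1 is bonded to C7, and C3 is bonded to C5. C5 and C7 share the double bond of the ring. C7 carries a methyl group. C5 carries a methylene arm outside the ring, and that arm ends in a methyl ester. The products are the open-chain diene `[CH2:1]=[C:7](C)[C:5](=[CH2:3])CC(=O)OC` and sulfur dioxide `O=[S:4]=O`. The C1-S4 and C3-S4 bonds break, and S4 leaves with both its oxygens. C1-C7 rises to a double bond, C5-C3 rises to a double bond, and C7-C5 drops to a single bond. C1 and C3 are the terminal carbons of the diene, and C7 and C5 are its inner carbons. Barriers are told in electronic energy, at B3LYP-D3(BJ)/def2-SVP; the zero of every barrier is the reactant at its lowest located minimum; a solvent model enters by single points alone, on the geometries optimised in the gas phase. This step's barrier is 18.7 kcal/mol in the gas phase and 19.7 kcal/mol in a conductor-like polarizable continuum model of toluene; that makes a shift of +1.0 kcal/mol. Taking the 494 counted steps of the class together, the barrier shifts by a median of +0.7 kcal/mol, in eight of ten steps by +0.1 kcal/mol to +1.2 kcal/mol; this step, itself counted, lies within that span. Should a further step of the class come up, the estimate of the barrier in the conductor-like model of toluene is the value in the gas phase plus 0.7 kcal/mol; that estimate has a margin of 0.6 kcal/mol, the span's greatest distance from the median; the margin tells how well the one medium's barrier can stand in for the other's, nothing on the continuum model's accuracy; at 0.6 kcal/mol the margin is over half of the median's 0.7 kcal/mol: the rule says which way the barrier shifts rather than how far. With this step's own numbers the rule reads 18.7 kcal/mol plus 0.7 kcal/mol, or 19.4 kcal/mol, and the calculation in the conductor-like model of toluene has 19.7 kcal/mol, and that leaves 0.3 kcal/mol, inside the margin; had nothing been added, 1.0 kcal/mol would lie between the two. B3LYP-D3(BJ)/def2-SVP puts this step's gas-phase barrier too low: on the same geometries ωB97M-V/def2-TZVP gives 33.3 kcal/mol.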